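`O=[C:5]1[CH:2]=[C:1](c2ccccc2)[C@H:6]1c1cccnc1`

Which bonds among C5, C2, C1 and C6 have to be made, and which broken, in `O=[C:5]1[CH:2]=[C:1](c2ccccc2)[C@H:6]1c1cccnc1>>O=[C:5]=[CH:2]/[C:1](c1ccccc1)=[CH:6]/c1cccnc1`?

The step drawn here, read from left to right, is an electrocyclic ring opening of a cyclobutenone to a vinylketene.

C5-C6 breaks, and it is the one bond marked for breaking. No two atoms that stand apart on the left become bonded on the right. C5-C2 rises to a double bond, and C1-C6 rises to a double bond. C2-C1 drops to a single bond.

What is the molecule on the left? It is a cyclobutenone, a four-membered carbocycle that holds a ketone and one carbon-carbon double bond.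

What sits at the reacting atoms? C5 is the carbonyl carbon. C2 carries a hydrogen, and C1 carries a phenyl ring. C6 carries a hydrogen and a pyridine ring, bound through the carbon next but one to the ring nitrogen. This makes C6 a stereocentre, drawn with one defined configuration.

What is the molecule on the right? It is an open chain, a vinylketene. The carbonyl carbon C5 has two neighbours here, the oxygen and C2, and each is joined to it by a double bond. C6 is three-coordinate and is a stereocentre no longer. The drawing gives the new alkene one defined geometry, with the pyridine ring and C2 trans across C1-C6.

Each reaction energy is taken between the minima at the two ends of the path; electronic energies in the gas phase are used throughout; one set of geometries, optimised at B3LYP-D3(BJ)/def2-SVP, serves both levels.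

The reaction energy of this step is -0.1 kcal/mol at M06-2X/def2-TZVP, 2.3 kcal/mol at ωB97M-V/def2-TZVP; the shift is +2.4 kcal/mol; the two levels give the reaction energy opposite signs.

Within the class, over 127 counted steps, the median shift is +2.6 kcal/mol and eight of ten fall between +2.1 kcal/mol and +3.4 kcal/mol; among those counted, this step lies inside that span.

As to a further step of the class, the estimate of the reaction energy at ωB97M-V/def2-TZVP is the value at M06-2X/def2-TZVP plus 2.6 kcal/mol, usually to within 0.8 kcal/mol, as far as that span reaches from the median; the margin tells how well the one level can stand in for the other in this class, not how accurate either is.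

Applied to this step, the rule turns -0.1 kcal/mol into 2.5 kcal/mol (plus 2.6 kcal/mol); the value computed at ωB97M-V/def2-TZVP is 2.3 kcal/mol; the difference, 0.2 kcal/mol, is inside the margin.

How often such an estimate holds was counted on some computed cases of the class; for further cases it may hold less often.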